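The bonds to be made in `CO/[CH:4]=[CH:6]/[CH:1]=[CH:8]/COC/[CH:3]=[CH:9]/C(F)(F)F>>CO[C@H:4]1[CH:6]=[CH:1][C@H:8]2COC[C@@H:3]2[C@H:9]1C(F)(F)F` are C4-C9 and C8-C3; the other bonds on the list of changes are C4-C6, C1-C8, C9-C3 and C6-C1, which stay in place and change their order. As drawn, from left to right, this step is an intramolecular Diels-Alder reaction.

The reactant is one open chain, so both new bonds join atoms of a single molecule. C4, C6, C1 and C8 make up a conjugated diene, with double bonds at C4-C6 and C1-C8 and a single bond at C6-C1 between them. At one terminus of the diene, C4 bears a methoxy group and one hydrogen. At the other terminus, C8 bears one hydrogen and the tether, which runs through a methylene carbon, an ether oxygen and a further methylene carbon to C3. C3 and C9 are the two carbons of the third double bond. Each has one hydrogen, and C9 also bears the trifluoromethyl group.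

C4-C9 forms between the methoxy-bearing terminus and the carbon with the trifluoromethyl group, and C8-C3 forms between the two carbons that the tether links. C4-C6, C1-C8 and C9-C3 each drop to a single bond, and C6-C1 rises to a double bond. No bond is lost outright. The product is bicyclic: a new six-membered carbocycle, with its one double bond at C6-C1, shares C8-C3 with a new five-membered ring that holds the ether oxygen. C4 now bears the methoxy group and C9 the trifluoromethyl group on neighbouring ring atoms, and C4, C8, C3 and C9 are each drawn as a stereocentre with a defined configuration.

Both barriers are electronic energies in the gas phase, counted from the reactant at its lowest located minimum, on geometries from B3LYP-D3(BJ)/def2-SVP. Between B3LYP-D3(BJ)/def2-SVP and ωB97M-V/def2-TZVP this step's barrier moves by +5.2 kcal/mol: from 21.3 kcal/mol to 26.5 kcal/mol. Over 329 steps of the class, computed alike, that change has a median of +5.0 kcal/mol; its middle eight tenths run from +4.1 kcal/mol to +6.1 kcal/mol: this step lies inside that span. The barrier at B3LYP-D3(BJ)/def2-SVP with the class's median added came within 1.1 kcal/mol of the barrier at ωB97M-V/def2-TZVP in eight of ten or more of these steps: allow for as much on a next step of the class. Tried on this step: 26.3 kcal/mol expected, 26.5 kcal/mol found at ωB97M-V/def2-TZVP: off by 0.2 kcal/mol, inside the allowance.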